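The groups on and next to the reacting atoms can be read straight off the drawing: `CC(=O)[CH:6]=[N+:1]=[N-:2].C/[CH:7]=[N:5]/C>>CC(=O)[C@@H:6]1[N:1]=[N:2][N:5](C)[C@H:7]1C`. The step drawn here, read from left to right, is a 1,3-dipolar cycloaddition of a diazo compound to an imine. In the diazo compound, C6 carries one hydrogen and an acetyl group, whose carbonyl carbon is bonded directly to C6. C6 is doubly bonded to N1, and N1 is doubly bonded to N2, giving a chain of three atoms that ends at N2. N1 bears a formal plus charge and N2 a formal minus charge. In the imine, C7 carries one hydrogen and a methyl group, N5 carries a methyl group, and C7 and N5 share a double bond. The two methyl groups stand trans across that double bond as drawn. Two new bonds link the molecules: C6-C7 forms between the carbon of the diazo compound and the carbon of the imine, and N2-N5 forms between the end nitrogen of the diazo chain and the imine nitrogen. C6-N1 drops to a single bond, and C7-N5 drops to a single bond. The product is a neutral five-membered ring of C6, N1, N2, N5 and C7, and the formal charges are gone. N5 now has three single bonds, to N2, to C7 and to its methyl group. C6 and C7 are ring carbons with one hydrogen each, C6 carrying the acetyl group and C7 the methyl group, and both are stereocentres as drawn. N1 and N2 each have two ring neighbours and carry no substituent. Geometries from B3LYP-D3(BJ)/def2-SVP; on them electronic energies in the gas phase, barriers from the separated molecules. 21.4 kcal/mol at B3LYP-D3(BJ)/def2-SVP, 24.3 kcal/mol at B3LYP-D3(BJ)/def2-TZVP: this step's barrier moves by +2.9 kcal/mol between the two. Eight of ten of the 54 steps of its class computed alike show a move between +2.3 kcal/mol and +4.9 kcal/mol, with a median of +3.3 kcal/mol: this step lies inside that span. In eight of ten or more of these steps the class's median, added to the barrier at B3LYP-D3(BJ)/def2-SVP, gave the barrier at B3LYP-D3(BJ)/def2-TZVP to within 1.6 kcal/mol: on a next step of the class computed alike allow for that much. This step's own sum, 24.7 kcal/mol, misses its barrier at B3LYP-D3(BJ)/def2-TZVP by 0.4 kcal/mol: within the allowance; taken as it is, the barrier at B3LYP-D3(BJ)/def2-SVP misses that at B3LYP-D3(BJ)/def2-TZVP by 2.9 kcal/mol; this step is one of the 54 steps counted.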